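`N#C[C:1]1=[CH:3][CH:8]=[CH:5][CH2:4][S:2](=O)(=O)[CH2:6]1`

C4-S2 and C6-S2 are the two bonds that break in `N#C[C:1]1=[CH:3][CH:8]=[CH:5][CH2:4][S:2](=O)(=O)[CH2:6]1>>N#C[C:1](/[CH:3]=[CH:8]\[CH:5]=[CH2:4])=[CH2:6].O=[S:2]=O`, and no bond forms between atoms that were unbonded. The step drawn here, read from left to right, is a cheletropic loss of sulfur dioxide from a 2,7-dihydrothiepine 1,1-dioxide to a hexa-1,3,5-triene whose middle double bond is cis along the chain. The reactant `N#C[C:1]1=[CH:3][CH:8]=[CH:5][CH2:4][S:2](=O)(=O)[CH2:6]1` is a seven-membered ring; going round it, the atoms are S2, C6, C1, C3, C8, C5, C4, and back to S2. S2 carries two oxo oxygens and stands between two methylene carbons, C4 and C6. C1 carries the cyano group and is double-bonded to C3, while C8 is double-bonded to C5; C3, C8 and C5 each bear one hydrogen. Losing both bonds to S2 opens the ring, and S2 leaves with its two oxygens as sulfur dioxide, `O=S=O`. In the open chain `[CH2:4]=[CH:5]/[CH:8]=[CH:3]\[C:1](=[CH2:6])C#N`, C4-C5, C8-C3 and C1-C6 each rise to a double bond, and C5-C8 and C3-C1 each drop to a single bond. C4 and C6 are now the methylene ends of the chain. Barriers from the reactant at its lowest located minimum, in electronic energy, in the gas phase, on geometries optimised at B3LYP-D3(BJ)/def2-SVP. This step's barrier is 34.2 kcal/mol at M06-2X/def2-TZVP and 36.9 kcal/mol at ωB97M-V/def2-TZVP: it moves by +2.7 kcal/mol. The 137 steps of its class computed alike show +2.7 kcal/mol in the median for that change, eight of ten between +2.5 kcal/mol and +3.0 kcal/mol: this step lies inside that span. For a next step of this class computed alike: add the class's median to the barrier at M06-2X/def2-TZVP and allow for 0.3 kcal/mol: in eight of ten or more of these steps the sum lay that near the barrier at ωB97M-V/def2-TZVP. Taken as it is, this step's barrier at M06-2X/def2-TZVP misses the one at ωB97M-V/def2-TZVP by 2.7 kcal/mol; the sum with the median is 36.9 kcal/mol, 0.0 kcal/mol the distance left: within the allowance. This step is itself among the 137 steps counted.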